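`Fc1cccc(/[CH:5]=[CH:9]/[CH2:1][B:2](Cl)Cl)c1>>Fc1cccc([C@H:5]([CH:9]=[CH2:1])[B:2](Cl)Cl)c1`

`C[Si](C)(C)/[CH:5]=[CH:9]/[CH2:1][B:2](Cl)Cl>>C[Si](C)(C)[C@H:5]([CH:9]=[CH2:1])[B:2](Cl)Cl`

As drawn, from left to right, either reaction is a 1,3-borotropic shift of an allylboron compound.

The single change between the two structures is the group on C5: a 3-fluorophenyl ring in the 3-fluorophenyl member, a trimethylsilyl group in the trimethylsilyl member. The remaining atoms of the two reactants are identical. Each reactant is an open chain of three carbons, C1, C9 and C5, with a dichloroboryl group on the methylene carbon C1 and a double bond between C9 and C5. In both reactions the new bond B2-C5 forms and B2-C1 breaks, so the boron atom ends up on the opposite end of the three-carbon chain. In the same step C1-C9 rises to a double bond and C9-C5 drops to a single bond. The changed group therefore sits directly on an atom that gains a bond, and it stays on C5 throughout. In the trimethylsilyl member, silicon is bonded to C5 and carries three methyl groups. In the 3-fluorophenyl member, a ring carbon is bonded to C5, and the fluorine stands meta to that carbon, away from the reacting atoms. Each product has a terminal vinyl group built from C9 and C1. Its C5 is a stereocentre bearing hydrogen, the dichloroboryl group, the vinyl group and the changed group.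

All barriers here are electronic energies from one level, B3LYP-D3(BJ)/def2-SVP; no structure is optimised anew in the solvent model: the geometries are the gas-phase ones; a gap is called only where it is larger than 1.0 kcal/mol; a barrier means, for both members, the height above the reactant at its lowest located minimum.

The barriers in the gas phase are 26.1 kcal/mol for the 3-fluorophenyl member and 21.2 kcal/mol for the trimethylsilyl member: the trimethylsilyl member has the lower barrier, by 4.9 kcal/mol.

In a conductor-like polarizable continuum model of acetonitrile, the 3-fluorophenyl member has a barrier of 23.2 kcal/mol and the trimethylsilyl member one of 18.4 kcal/mol; the trimethylsilyl member's is the lower by 4.8 kcal/mol.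

From the gas phase to the conductor-like model of acetonitrile the 3-fluorophenyl member's barrier moves by -2.9 kcal/mol and the trimethylsilyl member's by -2.8 kcal/mol; the gap between the two, counted as the trimethylsilyl member's barrier less the 3-fluorophenyl member's, changes from -4.9 kcal/mol to -4.8 kcal/mol, by 0.1 kcal/mol.

Among 90 counted pairs that 91 reactions of the class form, barriers move by 0.5 kcal/mol in the median, gaps by 0.2 kcal/mol, each taken without its sign; in eight of ten pairs the gap moves by 0.4 kcal/mol at most; among the 56 pairs with a called gap in the gas phase the order is the same in the conductor-like model of acetonitrile for 54, the other way round for none and too close to call for 2; the count takes in this pair too.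

When a further pair of the class is taken up, the gap in the gas phase carries over to the conductor-like model of acetonitrile as it is, within 0.4 kcal/mol in eight cases of ten; a barrier by itself moves by 0.5 kcal/mol in the median, at least twice as far as a gap (0.2 kcal/mol); these numbers are on the change of medium alone, not on how true the continuum model is.

This pair's gap moves by 0.1 kcal/mol, within the allowance of 0.4 kcal/mol; the pair's order holds: the trimethylsilyl member has the lower barrier in the gas phase and in the conductor-like model of acetonitrile.

How often such an estimate holds was counted on some computed cases of the class; for further cases it may hold less often.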